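In the reaction `C[N+:3]([B-:5](F)(F)[CH2:4][C:8](c1ccccc1F)=[CH2:7])=[CH2:6]>>C[N:3]([B:5](F)F)[CH2:6][CH2:7][C:8](c1ccccc1F)=[CH2:4]`, boron B5 carries two fluorine atoms, nitrogen N3 carries a methyl group, and C8 carries an ortho-fluorophenyl group. As drawn, from left to right, this step is a transfer of the allyl group from boron to the imine carbon within the adduct of an allylborane with an imine, over a ring of six, giving an aminoborane. The reactant is one molecule with a formal positive charge on N3 and a formal negative charge on B5. Within it, N3 is the imine nitrogen, doubly bonded to the methylene carbon C6, and B5 holds the allyl unit at its methylene carbon C4. The other end of that unit is C7, a terminal methylene carbon doubly bonded to C8. The six ring atoms are B5, N3, C6, C7, C8 and C4, with C6 and C7 unbonded on the reactant side. The product is also one molecule, an open chain with no formal charges, in which N3 bears a difluoroboryl group. One bond is new on the product side, C7-C6, joining the two methylene carbons. One bond is gone, C4-B5, which detaches the allyl unit from boron. C7-C8 drops to a single bond and C8-C4 rises to a double bond, leaving C4 as the terminal methylene carbon on C8. N3-C6 drops to a single bond, and C6 and C7 become neighbouring methylene groups in the chain from N3 to C8. Boron B5 has four bonded neighbours in the reactant and three in the product. The class is one in which one molecule becomes another; energies, geometries and harmonic frequencies alike come from B3LYP-D3(BJ)/def2-SVP, gas phase; for both reaction energies the reactant side's energy is taken off the product side's: a difference between the reactant and the product, each at its lowest located minimum; the free energies refer to 298.15 K and to ideal gases at 1 atm each; by the entropy term is meant minus the temperature times the step's change of entropy: plus where entropy falls, minus where it rises. The correction of this step is +1.9 kcal/mol: its reaction energy is -25.1 kcal/mol in electronic energy and -23.2 kcal/mol in free energy. The entropy term, taken alone, is +0.2 kcal/mol: the number of molecules does not change, so translation stays and most of rotation too; the remaining +1.7 kcal/mol of the correction comes from zero-point energy and thermal enthalpy. Taking every class together, over 17,607 computed steps in which one molecule becomes another, none larger than 26 non-hydrogen atoms, the middle one of the corrections is +0.1 kcal/mol; four in five stay between -1.6 kcal/mol and +3.1 kcal/mol; without a class to go by, the rule by the count of molecules gives the estimate: the electronic reaction energy itself, with a margin of 3.0 kcal/mol. For the 192 steps counted in this class alone the correction has a median of +1.5 kcal/mol and spans +0.5 kcal/mol to +2.6 kcal/mol in four cases of five; this step's own correction lies inside that range. The reaction energy in free energy of a further step of this class is estimated as its electronic reaction energy plus 1.5 kcal/mol, the margin being 1.1 kcal/mol (how far that range reaches from its median: at least four in five of the counted steps stay within that margin); a margin here is on the correction alone, not on the reaction energy's own accuracy; this class's margin exceeds half of its median correction (1.1 kcal/mol against 1.5 kcal/mol): four in five counted steps are corrected the same way, by anything from +0.5 kcal/mol to +2.6 kcal/mol, so the class's rule gives the sign rather than the amount. On this step the rule by the count of molecules adds nothing: -25.1 kcal/mol against -23.2 kcal/mol computed, 1.9 kcal/mol apart, inside the count's margin of 3.0 kcal/mol. By the class's median, -25.1 kcal/mol plus 1.5 kcal/mol, the estimate for this step is -23.6 kcal/mol: a gap of 0.4 kcal/mol to the computed -23.2 kcal/mol, inside the class's margin of 1.1 kcal/mol; here the class's rule comes nearer.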